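Start with the ring of atoms in which the bonds change, and find it in the reaction as drawn: `[CH:5]#[N+:2][O-:1].C=CC(=O)[CH:6]=[CH2:7]>>C=CC(=O)[C@@H:6]1[CH:5]=[N:2][O:1][CH2:7]1`. As drawn, from left to right, this step is a 1,3-dipolar cycloaddition of a nitrile oxide to an alkene. What do you have on the left? The nitrile oxide `[CH:5]#[N+:2][O-:1]` has a hydrogen on C5, a formal positive charge on N2 and a formal negative charge on O1. Its partner is divinyl ketone, `C=CC(=O)[CH:6]=[CH2:7]`, and the double bond that reacts is C6-C7: C7 is a methylene end, and C6 bears the carbonyl group, whose carbon carries the second vinyl group. And on the right? You have one molecule, `C=CC(=O)[C@@H:6]1[CH:5]=[N:2][O:1][CH2:7]1`, with a five-membered ring of C5, N2, O1, C7 and C6. Which bonds are new? C5-C6 and O1-C7 both form. Which are gone? None breaks as drawn: C6-C7 drops to a single bond, and C5-N2, drawn triple on the left, is drawn double on the right. The product carries no formal charges. What has become of C6? It is a stereocentre, drawn with one configuration. In this class two molecules become one; everything here is at B3LYP-D3(BJ)/def2-SVP in the gas phase, the geometries and harmonic frequencies too; both reaction energies are differences between the separate, relaxed molecules of the two sides, product side less reactant side. The electronic reaction energy of this step, -40.2 kcal/mol, becomes -35.0 kcal/mol with zero-point energy: the correction amounts to +5.2 kcal/mol. Zero-point energy is what vibrations hold even at absolute zero; where two molecules join, part of their translation and rotation turns into new vibrations, which add to the product side's zero-point energy. For the 22,029 computed steps of whatever class in which two molecules become one, the largest with 28 non-hydrogen atoms, the median correction is +4.5 kcal/mol, four in five from +3.4 kcal/mol to +5.6 kcal/mol; for a similar step of a class not counted here: add 4.5 kcal/mol to its electronic reaction energy; margin 1.1 kcal/mol. That margin comes from the classes counted, most of them cycloadditions, and holds less often outside them. +3.8 kcal/mol is the median correction of 1,539 counted steps of this one class; four in five of them lie from +3.0 kcal/mol to +4.6 kcal/mol; this step's own correction lies over that range. The reaction energy with zero-point energy of a further step of this class is estimated by its electronic reaction energy plus 3.8 kcal/mol, the margin being 0.8 kcal/mol (how far that range reaches from its median); neither margin says how accurate a reaction energy is at this level: each measures the spread of the correction. This step by the coarser rule: -35.7 kcal/mol, against -35.0 kcal/mol from the calculation, a gap of 0.7 kcal/mol, inside that rule's margin of 1.1 kcal/mol. Worked with the class's median, -40.2 kcal/mol plus 3.8 kcal/mol comes to -36.4 kcal/mol, 1.4 kcal/mol from the computed -35.0 kcal/mol, outside the class's margin of 0.8 kcal/mol; here the coarser rule comes nearer.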